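Which bonds have to be made and broken in `FC(F)(F)[C:4]1=[C:9](c2ccccn2)[C:8](=[O:6])[C:7](=[O:10])[O:1]1>>[O+:10]#[C-:7].FC(F)(F)[C:4](=[O:1])[C:9](c1ccccn1)=[C:8]=[O:6]`? Two bonds break, O1-C7 and C7-C8, and no new bond forms anywhere. Notice that both of them end at the same atom, C7. What is C7 in the drawing? Take the reactant on its own, `FC(F)(F)[C:4]1=[C:9](c2ccccn2)[C:8](=[O:6])[C:7](=[O:10])[O:1]1`, and walk round its five-membered ring: O1, C4, C9, C8, C7, and back to O1. C7 carries O10 as a carbonyl oxygen, and its two ring neighbours are the ring oxygen O1 and the carbonyl carbon C8, which carries O6.

Now cut both ring bonds at C7. What comes away? The unit of C7 and O10 leaves the ring as `[C-:7]#[O+:10]`, carbon monoxide. C7-O10 rises to a triple bond, and the drawing gives C7 a formal minus charge and O10 a formal plus charge.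

And what remains of the ring? You are left with an open chain of O1, C4, C9, C8 and O6, drawn as `[O:6]=[C:8]=[C:9]([C:4](=[O:1])C(F)(F)F)c1ccccn1`. Read it from the oxygen end. C4-O1 rises to a double bond, which makes a ketone carbonyl at C4, and C4 keeps its trifluoromethyl group. C9-C4 drops to a single bond. C8-C9 rises to a double bond. O6 stays on C8, which carries two double bonds in the product, one to C9 and one to O6: that is a ketene. The pyridyl group stays on C9, and none of its bonds stands among those that change.

One ring molecule has become two open molecules. How high is the barrier for all of this?

No structure was relaxed in a solvent: each number there rests on single points at the gas-phase geometries and is set against the gas phase; energies are electronic, at B3LYP-D3(BJ)/def2-SVP, the barrier counted from the minimum at the reactant end of the path; 0.5 kcal/mol or less counts as about the same. In the calculation this fragmentation of the ring has a barrier of 29.8 kcal/mol in the gas phase. Acetonitrile raises the barrier by 0.9 kcal/mol in the conductor-like model and raises it by 2.4 kcal/mol in SMD. Toluene raises the barrier by 0.6 kcal/mol in the conductor-like model and raises it by 1.8 kcal/mol in SMD. In the conductor-like model the barrier comes out about the same in acetonitrile and in toluene: 0.3 kcal/mol apart. Charges are IAO charges. The labelled atoms are the ring atoms O1, C4, C9, C8 and C7 of the reactant and the carbonyl oxygens O6 and O10, and the bonds that change at them are O1-C7, C7-C8, O1-C4, C7-O10, C8-C9, C9-C4 and C8-O6. At the transition state the labelled atoms bear about as much charge, signs aside, as at the reactant end of the path. In every 100 steps computed alike whose labelled atoms bear about as much charge, signs aside, at the transition state, acetonitrile in the conductor-like model lowers the barrier in 47, raises it in 18 and leaves it about the same in 35: this step belongs to the 18 with the higher barrier; in SMD acetonitrile raises this step's barrier.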